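Notes to self, for when I come back to this one. Start with the drawing: `CCc1cn[c:5]([O:2]/[CH:6]=[N:8]/C)nc1>>CCc1cn[c:5]([N:8](C)[CH:6]=[O:2])nc1`. On the left, C5 belongs to a six-membered ring that holds two ring nitrogens, and both of those nitrogens are bonded directly to C5. An ethyl group stands on the ring carbon opposite C5. C5 carries O2, and O2 is bonded to C6, a carbon with one hydrogen and a double bond to N8. N8 bears a methyl group. On the right, the ring and the ethyl group are unchanged. N8 now sits on C5 and carries both the methyl group and C6, while C6 is a formyl carbon with O2 as its carbonyl oxygen.

So C5-N8 forms and C5-O2 breaks in the same step. Reading the two sides, O2-C6 rises to a double bond and C6-N8 drops to a single bond.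

The step drawn here, read from left to right, is a Chapman rearrangement.

The saddle point and the minima on both sides were optimised at B3LYP-D3(BJ)/def2-SVP, and every other level here is a single point on those structures. How high is the barrier at that level? What does each other level give for the barrier and for the reaction energy? How far does each barrier lie from the one at the geometry's own level?

The setting, unless another is named: electronic energy, B3LYP-D3(BJ)/def2-SVP, the gas phase, with a barrier measured from the reactant at its lowest located minimum. Getting from the reactant to the saddle point costs a barrier of 35.2 kcal/mol at B3LYP-D3(BJ)/def2-SVP in the gas phase, in electronic energy, above the reactant at its lowest located minimum. The whole step from left to right carries a reaction energy of -28.0 kcal/mol at B3LYP-D3(BJ)/def2-SVP in the gas phase, in electronic energy, between the reactant and the product, each at its lowest located minimum.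

Now the single points, one level after another. Take M06-2X/6-311+G(d,p) next. The saddle point there comes with a barrier of 38.7 kcal/mol at M06-2X/6-311+G(d,p)//B3LYP-D3(BJ)/def2-SVP in the gas phase, in electronic energy, above the reactant at its lowest located minimum. Written as a shift, going from B3LYP-D3(BJ)/def2-SVP to M06-2X/6-311+G(d,p)//B3LYP-D3(BJ)/def2-SVP, in electronic energy in the gas phase, raises the barrier, counted from the reactant at its lowest located minimum, by 3.5 kcal/mol. For the whole step, the entry is a reaction energy of -24.8 kcal/mol at M06-2X/6-311+G(d,p)//B3LYP-D3(BJ)/def2-SVP in the gas phase, in electronic energy, between the reactant and the product, each at its lowest located minimum.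

The remaining one is ωB97X-D/def2-TZVP. Its entry for the saddle point is a barrier of 36.7 kcal/mol at ωB97X-D/def2-TZVP//B3LYP-D3(BJ)/def2-SVP in the gas phase, in electronic energy, above the reactant at its lowest located minimum, and for the whole step it is a reaction energy of -25.3 kcal/mol at ωB97X-D/def2-TZVP//B3LYP-D3(BJ)/def2-SVP in the gas phase, in electronic energy, between the reactant and the product, each at its lowest located minimum. As a shift, going from B3LYP-D3(BJ)/def2-SVP to ωB97X-D/def2-TZVP//B3LYP-D3(BJ)/def2-SVP, in electronic energy in the gas phase, raises the barrier, counted from the reactant at its lowest located minimum, by 1.5 kcal/mol.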